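In `COC(=O)[N-:3][N+:6](C)=[CH2:9].C[CH:5]=[CH2:4]>>COC(=O)[N:3]1[N:6](C)[CH2:9][CH2:4][C@H:5]1C` the bonds to be made are C9-C4 and N3-C5, joining the two ends of the chain N3, N6, C9 to the alkene carbons C4 and C5.

As drawn, from left to right, this step is a 1,3-dipolar cycloaddition of an azomethine imine to an alkene.

C9-N6 drops to a single bond, and C4-C5 drops to a single bond. The azomethine imine carries a formal negative charge on N3 and a formal positive charge on N6. N3 also bears a methoxycarbonyl group, with the carbonyl carbon joined directly to it. N6 bears a methyl group in addition to its links to N3 and C9, and C9 is a methylene end with two hydrogens. The alkene is propene: C4 is its methylene end, and C5 carries one hydrogen and a methyl group. The product has no formal charge on either nitrogen, and its saturated five-membered ring runs N3, N6, C9, C4, C5. C5 is a stereocentre in that ring, drawn with one configuration, and it keeps the methyl group of propene.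

A solvent model enters by single points alone, on the geometries optimised in the gas phase; barriers are told in electronic energy, at B3LYP-D3(BJ)/def2-SVP; the zero of every barrier is the separated molecules.

For this step a barrier of 3.0 kcal/mol in a conductor-like polarizable continuum model of acetonitrile stands beside one of 2.1 kcal/mol in the SMD (solvation model based on density) continuum model of acetonitrile: the change of model shifts the barrier by -0.9 kcal/mol.

Taking the 247 counted steps of the class together, the barrier shifts by a median of -0.7 kcal/mol, in eight of ten steps by -1.2 kcal/mol to -0.4 kcal/mol; this step, itself counted, lies within that span.

Turning to a further step of this class, the estimate of the barrier in the SMD model of acetonitrile is the value in the conductor-like model of acetonitrile less 0.7 kcal/mol; the margin on that is 0.5 kcal/mol, the farthest that the span runs from its median; what the margin covers is the shift's spread among the counted steps, not a model's error; at 0.5 kcal/mol the margin is over half of the median's 0.7 kcal/mol: the rule says which way the barrier shifts rather than how far.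

Carried out on this step, the rule gives 3.0 kcal/mol less 0.7 kcal/mol, that is 2.3 kcal/mol, beside 2.1 kcal/mol computed in the SMD model of acetonitrile; the gap, 0.2 kcal/mol, lies inside the margin; without the 0.7 kcal/mol of the rule the gap is 0.9 kcal/mol.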